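Student: How high is the barrier when `CNOCC(C)O` splits into `[CH2-]/[O+]=N/C` and `CCO`, and what does the transition state look like?

Tutor: Let us begin where a forecaster began who saw only the drawn structures. The forecaster thought of a fragmentation in which a hydrogen moves while a carbon-carbon bond gives way. To follow that thought, read the labelled reaction: `C[NH:2][O:3][CH2:9][CH:1](C)O>>C/[N:2]=[O+:3]/[CH2-:9].C[CH2:1]O`. H2 starts on N2, the nitrogen that also bears a methyl group. N2 is bonded to O3, O3 to the methylene carbon C9, and C9 to C1, the carbon that carries a methyl group and a hydroxyl group. In the step, N2-H2 breaks, C1-C9 breaks and C1-H2 forms. C1 leaves with H2 as ethanol. What stays behind is drawn with a double bond between N2 and O3, a positive formal charge on O3 and a negative formal charge on C9.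

The forecaster reasoned that the hydrogen would have to cross a tight cyclic array of atoms. It thought that the charged fragment would have nothing to steady it beyond the neighbouring positive centre (a mistake, since the negative charge on C9 is also shared with N2 by resonance), so that the product side should lie high above the reactant. The forecaster judged the carbon-carbon bond to be a strong one that conjugation would not weaken. From a costly product and a strong bond to break, the forecaster inferred that the transition state should come late and look like the products. It expected the new bond from C1 to H2 to be only moderately stretched beyond its final length there, and it expected the bond from N2 to H2 to be considerably elongated. For the barrier, the forecaster argued that it would have to pay for the greater part of the cost of making the charged fragment and for the tightness of the hydrogen transfer as well. That is the whole chain of thought; now to the calculation, one item at a time.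

Start with the geometry, and with the hydrogen. In the product, the optimised structure has C1-H2 at 1.11 Å at the product end of the path. At the saddle point the same pair of atoms shows C1-H2 at 1.41 Å at the transition state. On this distance, the forecast of 1.35 Å for C1-H2 came out 0.06 Å too short, which counts as a hit. Now the bond that H2 leaves. The calculation starts from N2-H2 at 1.02 Å at the reactant end of the path, and the saddle point has N2-H2 at 1.29 Å at the transition state. The forecast of 1.40 Å for N2-H2 came out 0.11 Å too long, which counts as a hit. The carbon-carbon bond goes from C1-C9 at 1.53 Å at the reactant end of the path to C1-C9 at 2.55 Å at the transition state.

Lengths alone do not say how far each bond has come, and for that we turn to bond orders. A word on definitions: bond orders are Wiberg bond orders in the IAO basis and charges are IAO charges, at B3LYP-D3(BJ)/def2-SVP. By that measure, C1-H2 has made 45% of its change in bond order at the transition state, and N2-H2 has made 48% of its change in bond order. For the carbon-carbon bond, C1-C9 has made 68% of its change in bond order. Over all of them, the three forming and breaking bonds have made 54% of their change in bond order on average. The same analysis yields a synchronicity of 0.86 at the transition state, and the path has a single stage. As to where the saddle point stands along the path, the blind forecast that the transition state would be late does not hold: this is a central transition state.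

That leaves your question about the height. The convention comes before the number: what follows is electronic energy at M06-2X/def2-TZVP on geometries from B3LYP-D3(BJ)/def2-SVP in the gas phase wherever nothing else is named, with each barrier counted from the minimum at the reactant end of the path. For the step as a whole there is a reaction energy in electronic energy between the minima at the two ends of the path at M06-2X/def2-TZVP//B3LYP-D3(BJ)/def2-SVP in the gas phase that comes to 58.1 kcal/mol. For the climb to the saddle point the calculation finds a barrier of 92.1 kcal/mol in electronic energy above the minimum at the reactant end of the path at M06-2X/def2-TZVP//B3LYP-D3(BJ)/def2-SVP in the gas phase. Set against that value, the blind forecast of 65.0 kcal/mol for the barrier in electronic energy above the minimum at the reactant end of the path at M06-2X/def2-TZVP//B3LYP-D3(BJ)/def2-SVP in the gas phase came out 27.1 kcal/mol too low.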